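Trust the drawing first, and only the drawing. The reaction as drawn is `COc1cccc([S@@H+:3][Si-:8](C)C)c1>>COc1cccc([S:3][SiH:8](C)C)c1`. On the left, S3 carries three things: the aryl ring, Si8 and H3. That ring bears a methoxy group meta to S3. Si8 carries its two methyl groups and S3, and nothing else. S3 is drawn with a formal plus charge and Si8 with a formal minus charge. On the right both charges are gone: S3 holds the ring and Si8, while Si8 holds the two methyl groups, S3 and the former H3. Compare the two sides atom by atom, and H3 alone has changed its partner. The methoxy group, the ring and the methyl groups stand the same on both sides, as drawn. So the drawing asks for two changes: Si8-H3 forms and S3-H3 breaks. As drawn, from left to right, this step is a shift of a hydrogen from sulfur to silicon in the Lewis adduct of a silylene with a single thiol molecule, the second half of the insertion into the S-H bond, computed in the gas phase.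

A drawing gives no lengths, no bond orders and no energies. Four things stay open: where H3 stands on its way from S3 to Si8, where the transition state lies, how high it stands, and how much energy separates the two ends of the path. Every number from here on comes from the calculation, which is a model. What follows is electronic energy at B3LYP-D3(BJ)/def2-SVP in the gas phase, with each barrier counted from the minimum at the reactant end of the path, wherever nothing else is named. Bond orders are Wiberg bond orders in the IAO basis. The path runs in one stage.

Start with the two bonds at H3. How long are S3-H3 and Si8-H3 partway along the path, and what are their bond orders? 49% of the way along the stretch of the path in which the bonds change, the electronic energy at B3LYP-D3(BJ)/def2-SVP in the gas phase lies 5.8 kcal/mol above the minimum at the reactant end of the path; Si8-H3 measures 1.84 Å (bond order 0.33), S3-H3 measures 1.48 Å (0.63). Where, then, does the transition state lie? The transition state lies at 65% of the stretch of the path in which the bonds change. And how far have the two bonds come there? Early or late is judged here by the bond orders: on average the two forming and breaking bonds have come 54% of their way at the transition state (early under 40%, late over 60%), which makes it central; the place on the way, in per cent of the stretch, is a second measure. How high does it stand? The calculation gives a 6.0 kcal/mol barrier above the minimum at the reactant end of the path, in electronic energy at B3LYP-D3(BJ)/def2-SVP in the gas phase. Beside it stands an 11.1 kcal/mol barrier above the minimum at the reactant end of the path, in electronic energy at ωB97M-V/def2-TZVP//B3LYP-D3(BJ)/def2-SVP in the gas phase.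

Look once more at H3, beyond the transition state. How much is left of S3-H3 there, and what does Si8-H3 measure? 96% of the way along the stretch of the path in which the bonds change, the electronic energy at B3LYP-D3(BJ)/def2-SVP in the gas phase lies 0.1 kcal/mol below the minimum at the reactant end of the path; Si8-H3 measures 1.51 Å (bond order 0.84), S3-H3 measures 2.06 Å (0.11). From the point at 96% of that stretch the energy has 55.5 kcal/mol yet to fall to the minimum at the product end of the path. The step has a reaction energy of -55.6 kcal/mol between the minima at the two ends of the path, in electronic energy at B3LYP-D3(BJ)/def2-SVP in the gas phase.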